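`CC(C)[C:5]#[N+:9][CH-:8]/[CH:4]=[C:6](/C)[CH3:2]`

Start with the groups on the atoms that react. C5, the nitrile carbon, carries an isopropyl group and is triply bonded to N9, which bears the formal positive charge. N9 is also bonded to C8, a carbon with one hydrogen and the formal negative charge. C8 is joined to C4, and C4 is double-bonded to C6. C6 carries two methyl groups. One of these methyl carbons is C2, and H2 is one of its three hydrogens. The reaction as drawn is `CC(C)[C:5]#[N+:9][CH-:8]/[CH:4]=[C:6](/C)[CH3:2]>>CC(C)/[CH:5]=[N:9]/[CH:8]=[CH:4]\[C:6](C)=[CH2:2]`. The step drawn here, read from left to right, is a [1,6] shift of hydrogen from a methyl group, cis to the dipole on the far carbon of the vinyl group, to the nitrile carbon of a C-vinyl nitrile ylide, giving a 2-azatriene.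

Counting along the chain from C2 through C6, C4, C8 and N9 to C5 gives six atoms. C5 starts with no hydrogen on it, and H2 is the atom that moves: H2-C5 forms and H2-C2 breaks. In the drawing on the right, C2-C6 rises to a double bond, C4-C8 rises to a double bond, and C6-C4 drops to a single bond. C2 is now a methylene end, the other methyl group stays on C6, and the isopropyl group stays on C5. The triple bond at the nitrile carbon is drawn as a double bond there, and both formal charges are gone.

For the numbers that come, here the level is B3LYP-D3(BJ)/def2-SVP in the gas phase, energies are told in electronic energy and a barrier is measured from the minimum at the reactant end of the path, save where something else is named. As for the bonds, the charges are IAO charges and the bond orders are of Wiberg's kind, in the IAO basis.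

Look at H2 and its two carbons, C2 and C5. At 2% of the stretch of the path in which the bonds change, the electronic energy at B3LYP-D3(BJ)/def2-SVP in the gas phase is 4.9 kcal/mol above the minimum at the reactant end of the path, with H2-C5 at 2.10 Å (bond order 0.05), H2-C2 at 1.12 Å (0.90). The path runs in one stage.

How high is the barrier for moving H2 from C2 to C5? The calculation gives an 11.4 kcal/mol barrier at B3LYP-D3(BJ)/def2-SVP in the gas phase, in electronic energy, above the minimum at the reactant end of the path, next to a 13.9 kcal/mol barrier at ωB97M-V/def2-TZVP//B3LYP-D3(BJ)/def2-SVP in the gas phase, in electronic energy, above the minimum at the reactant end of the path.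

Where does the transition state lie in the stretch? 59% of the stretch of the path in which the bonds change lies before the transition state.

How much of their change in bond order have the two bonds to H2 made at the transition state? The two forming and breaking bonds have made 44% of their change in bond order at the transition state, on average: by that measure (under 40% early, over 60% late) it is central; where it lies on the way, in per cent of the stretch, is another measure.

Now look at H2 with C2 and C5 around the top of the climb. At 59% of the stretch of the path in which the bonds change, the electronic energy at B3LYP-D3(BJ)/def2-SVP in the gas phase is 11.4 kcal/mol above the minimum at the reactant end of the path, with H2-C5 at 1.42 Å (bond order 0.40), H2-C2 at 1.31 Å (0.53).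

From the point at 59% of that stretch the energy has 29.3 kcal/mol yet to fall to the minimum at the product end of the path. The step as a whole comes out with a reaction energy of -17.9 kcal/mol at B3LYP-D3(BJ)/def2-SVP in the gas phase, in electronic energy, between the minima at the two ends of the path.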